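`C=C/[CH:2]=[N+:3](/C)[CH2-:6].OC[C:1]#[CH:4]>>C=C[C@H:2]1[N:3](C)[CH2:6][C:1](CO)=[CH:4]1`

`C[N+:3](=[CH2:2])[CH2-:6].OC[C:1]#[CH:4]>>C[N:3]1[CH2:2][CH:4]=[C:1](CO)[CH2:6]1`

The two reactions shown share their class: either one, taken from left to right as drawn, is a 1,3-dipolar cycloaddition of an azomethine ylide to an alkyne.

The single change between the two structures is on C2 of the ylide: the vinyl member has a vinyl group there, and the hydrogen member has a hydrogen in its place. On the left-hand side of each reaction stand two separate molecules. One is the ylide, a chain of C2, N3 and C6, with a double bond between C2 and N3, a methyl group and a formal positive charge on N3, and a formal negative charge on C6, a methylene end. The other is the alkyne, with a triple bond between C1 and C4, a hydroxymethyl group on C1 and a hydrogen on C4. On the right-hand side of each stands one neutral molecule, a five-membered ring of C2, N3, C6, C1 and C4. It has two new bonds, C2-C4 and C6-C1. C2-N3 drops to a single bond, C4-C1 drops to a double bond, and the two formal charges are gone. The changed group sits directly on C2 on both sides, on an atom whose bonds change; on the right-hand side, C2 is a ring carbon bonded to N3 and C4.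

The same structures, those optimised at B3LYP-D3(BJ)/def2-SVP, are used at both levels; neither the kind of energy nor the medium changes: each number is an electronic reaction energy in the gas phase; both reaction energies are defined alike: the difference between the separate, relaxed molecules of the two sides, with the left-hand side subtracted; a difference of 1.0 kcal/mol or less is too close to call; above that, the lower reaction energy is the more negative or less positive one.

For the reaction energy at B3LYP-D3(BJ)/def2-SVP the calculation returns -79.2 kcal/mol for the vinyl member and -88.0 kcal/mol for the hydrogen member; the hydrogen member's reaction energy is the lower of the two, by 8.8 kcal/mol.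

Taken at B3LYP-D3(BJ)/def2-TZVP, the reaction energy is -71.7 kcal/mol in the vinyl member's case and -79.9 kcal/mol in the hydrogen member's; the two differ by 8.2 kcal/mol, with the hydrogen member the lower.

Subtracting the vinyl member's reaction energy from the hydrogen member's gives the energy of a formal exchange: the hydrogen member's reaction forwards, the vinyl member's backwards.

Putting B3LYP-D3(BJ)/def2-TZVP in place of B3LYP-D3(BJ)/def2-SVP shifts the vinyl member's reaction energy by +7.5 kcal/mol and the hydrogen member's by +8.1 kcal/mol; the difference reads -8.8 kcal/mol at B3LYP-D3(BJ)/def2-SVP and -8.2 kcal/mol at B3LYP-D3(BJ)/def2-TZVP and so changes by 0.6 kcal/mol.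

For 545 pairs from 374 reactions of the class, the median sizes are 7.3 kcal/mol for the shift of a reaction energy and 0.5 kcal/mol for the change of a difference; in eight pairs out of ten the change stays at 0.9 kcal/mol or less; for the 468 pairs that can be ranked at B3LYP-D3(BJ)/def2-SVP, the ranking at B3LYP-D3(BJ)/def2-TZVP is the same in 448, reversed in none and too close to call in 20; this pair was itself counted.

For one more pair from the class, the difference at B3LYP-D3(BJ)/def2-SVP serves as the estimate at B3LYP-D3(BJ)/def2-TZVP, to within 0.9 kcal/mol eight times out of ten; of the 468 ranked pairs the ranking survives in 448; single reaction energies are shifted at least twice as much, 7.3 kcal/mol against 0.5 kcal/mol in the median; agreement between the two settings is counted; the accuracy of either level is a separate matter.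

This pair: a change of 0.6 kcal/mol in the difference, within the 0.9 kcal/mol that covers eight pairs in ten; at B3LYP-D3(BJ)/def2-SVP as at B3LYP-D3(BJ)/def2-TZVP, the lower reaction energy belongs to the hydrogen member.

How often such an estimate holds was counted on some computed cases of the class; for further cases it may hold less often.

With the geometries unchanged, a better level, ωB97M-V/def2-TZVP, gives reaction energies of -83.8 kcal/mol for the vinyl member and -88.8 kcal/mol for the hydrogen member.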